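`[H]/N=[C:9]1\[C-:2](O)[C@@H:3](C)[NH2+:7]1`

At the saddle point the reacting atoms C2, C3, N7 and C9 form a ring of four atoms. What goes in and what comes out? The step as drawn is `[H]/N=[C:9]1\[C-:2](O)[C@@H:3](C)[NH2+:7]1>>[H]/N=[C:9](\[C:2](O)=[CH:3]\C)[NH2:7]`. The steps classed with this one are steps that start from one molecule, taken from a public data set and computed anew; they share one pattern of bonds with it: a carbon-nitrogen bond breaks and a carbon-carbon single bond becomes a double bond. The sorting looks at the changing bonds and at which of them share an atom, at nothing beyond in the molecule; the members hold up to 10 non-hydrogen atoms.

What is the reactant? It is a four-membered ring of three carbons and one nitrogen, neutral overall and drawn with two formal charges. N7 carries the plus charge and two hydrogens, and it is bonded to C3 and C9. C2 carries the minus charge and a hydroxyl group, and it is also bonded to C3 and C9. C3 bears a methyl group and one hydrogen, and it is a stereocentre. C9 bears no hydrogen; outside the ring it has a double bond to a nitrogen that holds one hydrogen.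

Which bonds change in the drawing? N7-C3 breaks and the ring opens. C2-C3 rises to a double bond.

What is new in the product? It is an open chain with no formal charge on any atom. N7 is now an amino group, bonded to C9 alone. C2, with its hydroxyl group, is now an enol carbon, and C3 is no longer a stereocentre.

Measured from the minimum at the reactant end of the path, the two barriers share one level, B3LYP-D3(BJ)/def2-SVP, which also gave geometries and harmonic frequencies; the gas counts as ideal, 1 atm, 298.15 K; in this class one molecule passes through the saddle point. A Gibbs free energy of activation adds to the electronic barrier the changes in zero-point energy, thermal enthalpy and, times minus the temperature, entropy. -1.3 kcal/mol: that is the correction of this step, whose barrier is 12.0 kcal/mol in electronic energy and 10.7 kcal/mol in free energy. One molecule keeps its translation and nearly all its rotation: the entropy term alone comes to -0.1 kcal/mol. 74 steps of the class are counted: their median correction is -1.0 kcal/mol, and four of five run from -1.6 kcal/mol to -0.5 kcal/mol; this step's correction lies inside that range. Taking 1.0 kcal/mol off the electronic barrier of each of these steps gave the one in free energy to within 0.6 kcal/mol in at least four cases in five: the margin to keep. For this step the median correction gives 11.0 kcal/mol, the computed barrier 10.7 kcal/mol: a gap of 0.3 kcal/mol, inside the margin.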